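Notes to self on one step, `[H]/[N:2]=[CH:8]/C(O)[C:9](C)([OH:6])[C:4](=O)O>>C[C:9](C(O)[CH:8]([C:4](=O)O)[NH2:2])=[O:6]`. Reading the reactant `[H]/[N:2]=[CH:8]/C(O)[C:9](C)([OH:6])[C:4](=O)O` as drawn: C9 is a carbon with four different neighbours, namely a methyl group, the hydroxyl oxygen O6 (which carries H6), the carboxylic acid carbon C4, and a carbinol carbon. That carbinol carbon is the only atom between C9 and the imine carbon C8. C8 is double-bonded to N2, and N2 has one hydrogen of its own. In the product `C[C:9](=[O:6])C(O)[CH:8]([NH2:2])[C:4](=O)O` the acid group sits on C8, N2 is an amino nitrogen, and C9 is a ketone carbon.

What has to change between the two drawings? C4-C9 breaks and O6-H6 breaks. C8-C4 forms and N2-H6 forms. C8-N2 drops to a single bond, and C9-O6 rises to a double bond. The six reacting atoms C4, C9, O6, H6, N2 and C8 make up a ring at the transition state.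

Before any numbers, the view of a forecaster who saw only the structures. The forecaster reasoned that the acid carbon could migrate tolerably because negative charge building on it should spread into its two oxygens. It reasoned that the emerging ketone would take up positive character at C9, and that the nitrogen would accept the proton readily. The forecaster thought that the array of reacting atoms would be cramped. Breaking and making carbon-carbon bonds in one go, with no outside help, should therefore be expensive in the forecaster's view. On geometry, the forecaster argued that the proton is light and the imine nitrogen a strong acceptor, so the proton should sit nearer to nitrogen than to oxygen. The new carbon-carbon bond was expected to be only at its beginning, so that the bond to nitrogen would be the more advanced of the two.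

Now the saddle point itself. The geometry has C4-C9 at 2.09 Å and O6-H6 at 1.71 Å and C8-C4 at 2.43 Å and N2-H6 at 1.05 Å at the transition state. On the new carbon-carbon contact: the forecast of 2.15 Å for C8-C4 is 0.28 Å shorter than the calculated value. On the proton's distance to nitrogen: the forecast of 1.30 Å for N2-H6 is 0.25 Å longer than the calculated value.

How far has each bond come? A note on definitions for later: the bond orders are of Wiberg's kind, in the IAO basis and the charges are IAO charges, at B3LYP-D3(BJ)/def2-SVP on the data set's geometries. For the proton pair, O6-H6 has made 86% of its change in bond order at the transition state, and N2-H6 has made 83% of its change in bond order. For the carbon pair, C4-C9 has made 57% of its change in bond order, and C8-C4 has made 17% of its change in bond order. On the two forming bonds: the blind forecast that N2-H6 would be further along than C8-C4 at the transition state holds: at the transition state, C8-C4 is less advanced than N2-H6. Within the carbon shift, at the transition state, C4-C9 is further along than C8-C4. The two bonds that only change order are worth a look as well: the calculation gives C8-N2 with a bond order of 1.57 at the transition state and C9-O6 with a bond order of 1.49.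

Where does the charge sit on the migrating carbon and on its two partners? The calculation puts 0.29 e on C4, 0.30 e on C9 and 0.09 e on C8. The heteroatoms carry -0.53 e on O6 and -0.34 e on N2.

As an overall measure, the four forming and breaking bonds have made 61% of their change in bond order on average, and the transition state is late.

Energies next, with the convention written down once: energies are given in electronic energy at B3LYP-D3/TZVP in the gas phase, unless something else is named, and a barrier is counted from the reactant as the data set optimised it on its own. Bond orders and charges are ours, at B3LYP-D3(BJ)/def2-SVP on the geometries of the RGD1 data set; the energies are that set's own, at B3LYP-D3/TZVP; the set assigned the saddle point to this reaction with a trained classifier, and it reports no path followed from it at a DFT level. The data set lists this step in the opposite direction: the side told here as the reactant is the one that it lists as the product, and the barrier told here is counted from the data set's own energies of the saddle point and of that side.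

How high is the climb? The calculation gives a 46.1 kcal/mol barrier in electronic energy at B3LYP-D3/TZVP in the gas phase (above the reactant as the data set optimised it on its own). On the barrier height: the blind forecast of 37.0 kcal/mol for the barrier in electronic energy at B3LYP-D3/TZVP in the gas phase (above the reactant as the data set optimised it on its own) lies 9.1 kcal/mol under the calculated value. Comparing the two sides, the calculation gives a reaction energy of -10.9 kcal/mol in electronic energy at B3LYP-D3/TZVP in the gas phase (between the molecules of the two sides, each as the data set optimised it on its own). For the way back, from the amino ketone acid to the imine, it gives a 57.1 kcal/mol reverse barrier in electronic energy at B3LYP-D3/TZVP in the gas phase (above the product as the data set optimised it on its own).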